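In `Cl[C:1]1=[CH:3]C[CH:7]=[CH:9]1.CC[C:6](C)=[S:4]>>CC[C@:6]1(C)[C@@H:3]2C[C@@H:7]([CH:9]=[C:1]2Cl)[S:4]1`, the chlorine atom sits on C1, an inner carbon of the diene, directly beside the reacting carbon C3. The other reacting carbon, C7, carries one hydrogen, and its inner neighbour C9 likewise carries one hydrogen. C3 and C7 are joined through a methylene carbon, and this closes a five-membered ring with C1 and C9. On the thiocarbonyl side, C6 carries a methyl group and an ethyl group, and S4 is bonded to C6 alone.

As drawn, from left to right, this step is a hetero-Diels-Alder reaction of a diene with a thiocarbonyl compound.

Two bonds form: C3-C6 and C7-S4. C1-C9 rises to a double bond. C3-C1 drops to a single bond, C9-C7 drops to a single bond and C6-S4 drops to a single bond. At the saddle point the reacting atoms form a ring of six atoms, and the arrangement is exo, with ethyl as the reference group. This saddle point and the minima on both sides were optimised at B3LYP-D3(BJ)/def2-SVP; each of the other levels here is a single point on those geometries.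

How high is the barrier at each level? What reaction energy does each level give? And how far does each barrier stand from the one at the geometry's own level? Unless the sentence names something else, read every energy as electronic energy at B3LYP-D3(BJ)/def2-SVP in the gas phase and every barrier as measured from the separated molecules.

The account of the barrier starts from a barrier of 2.8 kcal/mol in electronic energy above the separated molecules at B3LYP-D3(BJ)/def2-SVP in the gas phase. The first single point gives a barrier of 8.4 kcal/mol in electronic energy above the separated molecules at ωB97X-D/def2-SVP//B3LYP-D3(BJ)/def2-SVP in the gas phase. The next one gives a barrier of 8.8 kcal/mol in electronic energy above the separated molecules at M06-2X/def2-TZVP//B3LYP-D3(BJ)/def2-SVP in the gas phase. A further single point yields a barrier of 4.8 kcal/mol in electronic energy above the separated molecules at PBE0-D3(BJ)/def2-TZVP//B3LYP-D3(BJ)/def2-SVP in the gas phase. The remaining one yields a barrier of 9.2 kcal/mol in electronic energy above the separated molecules at ωB97M-V/def2-TZVP//B3LYP-D3(BJ)/def2-SVP in the gas phase.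

Now the two ends of the step, reactants and product. Here the account starts from a reaction energy of -27.4 kcal/mol in electronic energy between the separate, relaxed molecules of the two sides at B3LYP-D3(BJ)/def2-SVP in the gas phase. The first single point gives a reaction energy of -30.9 kcal/mol in electronic energy between the separate, relaxed molecules of the two sides at ωB97X-D/def2-SVP//B3LYP-D3(BJ)/def2-SVP in the gas phase. The next one gives a reaction energy of -26.7 kcal/mol in electronic energy between the separate, relaxed molecules of the two sides at M06-2X/def2-TZVP//B3LYP-D3(BJ)/def2-SVP in the gas phase. A further single point yields a reaction energy of -31.2 kcal/mol in electronic energy between the separate, relaxed molecules of the two sides at PBE0-D3(BJ)/def2-TZVP//B3LYP-D3(BJ)/def2-SVP in the gas phase. The remaining one yields a reaction energy of -29.1 kcal/mol in electronic energy between the separate, relaxed molecules of the two sides at ωB97M-V/def2-TZVP//B3LYP-D3(BJ)/def2-SVP in the gas phase.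

What remains is the distance of each barrier from the one at the geometry's own level, taken in the same order of levels. To begin with, from B3LYP-D3(BJ)/def2-SVP to ωB97X-D/def2-SVP//B3LYP-D3(BJ)/def2-SVP the barrier, counted from the separated molecules, rises by 5.6 kcal/mol; both barriers are in electronic energy in the gas phase. Next, from B3LYP-D3(BJ)/def2-SVP to M06-2X/def2-TZVP//B3LYP-D3(BJ)/def2-SVP the barrier, counted from the separated molecules, rises by 6.0 kcal/mol; both barriers are in electronic energy in the gas phase. Then, from B3LYP-D3(BJ)/def2-SVP to PBE0-D3(BJ)/def2-TZVP//B3LYP-D3(BJ)/def2-SVP the barrier, counted from the separated molecules, rises by 2.0 kcal/mol; both barriers are in electronic energy in the gas phase. Finally, from B3LYP-D3(BJ)/def2-SVP to ωB97M-V/def2-TZVP//B3LYP-D3(BJ)/def2-SVP the barrier, counted from the separated molecules, rises by 6.4 kcal/mol; both barriers are in electronic energy in the gas phase.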